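Take the step as drawn: `CCO[c:3]1nc[cH:2][n:9][n:6]1.CC(C)(F)[C:5]#[CH:1]>>CCO[c:3]1nc[cH:2][cH:1][c:5]1C(C)(C)F.[N:9]#[N:6]`. What sits on the reacting atoms? C3 carries the ethoxy group and is bonded to N6. C2 carries a hydrogen and is bonded to N9. N6 and N9 are bonded to each other, and all four atoms belong to a six-membered ring that holds three nitrogens. On the alkyne, C1 bears a hydrogen, and C5 bears a carbon that holds a fluorine and two methyl groups.

What has to change to reach the product? C3-C5 and C2-C1 form, while C3-N6 and N9-C2 break. N6 and N9 leave the ring as dinitrogen. The ring nitrogen and the ring carbon between C3 and C2 stay in place, and C5 and C1 take up the two vacant positions of a new six-membered ring.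

Does that take one kinetic step, and does anything stop on the way down? The step drawn here, read from left to right, is a Diels-Alder reaction of a triazine or pyridazine with an alkyne in which dinitrogen leaves in the same kinetic step. From the saddle point the path followed at this level leads down to the aromatic ring and dinitrogen and passes the bicyclic adduct's geometry without stopping at a minimum.

Any number now needs its footing. The saddle point and the minima on both sides were optimised at B3LYP-D3(BJ)/def2-SVP, and every other level here is a single point on those geometries. Unless something else is named, an energy here is an electronic energy at B3LYP-D3(BJ)/def2-SVP in the gas phase and a barrier is counted from the separated molecules.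

How high is the saddle point at the geometry's own level? The calculation gives a barrier of 19.6 kcal/mol at B3LYP-D3(BJ)/def2-SVP in the gas phase, in electronic energy, above the separated molecules. What separates the two sides of the reaction? Here the answer is a reaction energy of -102.2 kcal/mol at B3LYP-D3(BJ)/def2-SVP in the gas phase, in electronic energy, between the separate, relaxed molecules of the two sides.

Now strip the dispersion term from that level: what stands at the saddle point then? On the same geometries there is a barrier of 29.7 kcal/mol at B3LYP/def2-SVP//B3LYP-D3(BJ)/def2-SVP in the gas phase, in electronic energy, above the separated molecules. For the two sides it has a reaction energy of -97.4 kcal/mol at B3LYP/def2-SVP//B3LYP-D3(BJ)/def2-SVP in the gas phase, in electronic energy, between the separate, relaxed molecules of the two sides. At B3LYP-D3(BJ)/def2-SVP, in electronic energy, the D3(BJ) dispersion term lowers the barrier, counted from the separated molecules, by 10.1 kcal/mol.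

And with another name and another basis set in place of both? The computed saddle point now lies at a barrier of 25.8 kcal/mol at M06-2X/def2-TZVP//B3LYP-D3(BJ)/def2-SVP in the gas phase, in electronic energy, above the separated molecules. The two sides stand apart by a reaction energy of -101.4 kcal/mol at M06-2X/def2-TZVP//B3LYP-D3(BJ)/def2-SVP in the gas phase, in electronic energy, between the separate, relaxed molecules of the two sides. How large is the shift against the geometry's own level? With B3LYP-D3(BJ)/def2-SVP as the reference, M06-2X/def2-TZVP//B3LYP-D3(BJ)/def2-SVP gives a barrier, counted from the separated molecules, that is 6.2 kcal/mol higher, in electronic energy in the gas phase.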